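Read the groups at the reacting atoms off the reaction as drawn: `Fc1ccc([N:6]=[N+:9]=[N-:1])cc1.C[C:2]#[C:7]CO>>C[c:2]1[n:6](-c2ccc(F)cc2)[n:9][n:1][c:7]1CO`. The step drawn here, read from left to right, is a 1,3-dipolar cycloaddition of an azide to an alkyne.

What sits at the reacting atoms? In the azide `[N-:1]=[N+:9]=[N:6]c1ccc(F)cc1`, you have a chain of three nitrogens, running N6, N9, N1. N6 carries a benzene ring, and a fluorine stands on that ring para to N6. N9 is the central nitrogen and bears the formal positive charge. N1 is the terminal nitrogen, bears the formal negative charge and has no substituent.

And the other reactant? The alkyne `C[C:2]#[C:7]CO` has a triple bond between C2 and C7. C2 bears a methyl group and C7 bears a hydroxymethyl group, and neither alkyne carbon carries a hydrogen.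

What stands on the right-hand side? You find one molecule, the triazole `Cc1c(CO)nnn1-c1ccc(F)cc1`, which holds every atom of both reactants.

Which bonds are new? N6-C2 forms, joining the ring-bearing nitrogen to the methyl-bearing carbon. N1-C7 forms, joining the terminal nitrogen to the hydroxymethyl-bearing carbon. These two new bonds close a ring of five atoms, which runs C2, N6, N9, N1, C7.

Which bonds are gone? None is gone as a connection. N6-N9, N9-N1 and C2-C7 stand as bonds of the new ring, C2-C7 is drawn triple on the left only, and the formal charges of the azide are absent from the product.

Reaction energies are differences between the separate, relaxed molecules of the two sides; the geometries come from B3LYP-D3(BJ)/def2-SVP and stay the same at both levels; electronic energies in the gas phase are used throughout. From M06-2X/def2-TZVP to ωB97M-V/def2-TZVP this step's reaction energy goes from -68.0 kcal/mol to -72.3 kcal/mol; the shift is -4.3 kcal/mol. Over 427 counted steps of this class, the same change of level shifts the reaction energy by -3.5 kcal/mol in the median, by -4.5 kcal/mol to -3.1 kcal/mol in eight of ten; among those counted, this step lies inside that span. With a further step of this class in hand, take 3.5 kcal/mol off its reaction energy at M06-2X/def2-TZVP to estimate the one at ωB97M-V/def2-TZVP, allowing 1.0 kcal/mol, that span's farthest reach from its median; the margin is on the shift between the two levels alone, not on how accurate either level is. Applied to this step, the rule turns -68.0 kcal/mol into -71.5 kcal/mol (less 3.5 kcal/mol), against -72.3 kcal/mol at ωB97M-V/def2-TZVP, a gap of 0.8 kcal/mol, inside the margin.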